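For the step `O[CH:3]=[O:4].C/[CH:5]=[C:6](/C)N>>C[CH:5]1[CH:3](O)[O:4][C:6]1(C)N`, which has to make C5-C3 and C6-O4 and take C6-C5 and C3-O4 to single bonds, what is the barrier and what allowance does a next step of its kind need? The class of this step gathers steps that start from two molecules, drawn from a public data set and recomputed alike, in each of which, as here, a carbon-carbon bond forms, a carbon-oxygen bond forms, a carbon-carbon double bond becomes a single bond and a carbon-oxygen double bond becomes a single bond. The sorting looks at the changing bonds and at which of them share an atom, at nothing beyond in the molecules; the members hold up to 10 non-hydrogen atoms.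

One molecule, `[O:4]=[CH:3]O`, is formic acid: C3 carries one hydrogen, a hydroxyl group and the doubly bonded O4. The other, `C/[CH:5]=[C:6](/C)N`, is an enamine: C5 carries one hydrogen and a methyl group, C6 carries a methyl group and an amino group, and a double bond joins C5 and C6. C3 and O4 are the reacting atoms of the acid; C5 and C6 are those of the enamine. Each new bond joins an atom of one molecule to an atom of the other: C5-C3 forms between the two carbons, and C6-O4 forms between the amino-bearing carbon and the carbonyl oxygen. C6-C5 drops to a single bond, and C3-O4 drops to a single bond. At the saddle point the reacting atoms form a ring of four atoms. The product, `C[CH:5]1[CH:3](O)[O:4][C:6]1(C)N`, is an oxetane, and O4 now bears two single bonds, one to C3 and one to C6, while C3 keeps its hydroxyl group as a ring carbon and C6 is a ring carbon bearing both methyl and amino groups.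

Counted from the separated molecules: electronic energies, gas phase, geometries from B3LYP-D3(BJ)/def2-SVP throughout. 36.4 kcal/mol at B3LYP/def2-SVP, 30.6 kcal/mol at B3LYP-D3(BJ)/def2-SVP: this step's barrier moves by -5.8 kcal/mol between the two. Eight of ten of the 193 steps of its class computed alike show a move between -7.1 kcal/mol and -4.8 kcal/mol, with a median of -5.7 kcal/mol: this step lies inside that span. The barrier at B3LYP-D3(BJ)/def2-SVP of a next step computed alike is estimated by its barrier at B3LYP/def2-SVP with the class's median added, give or take 1.4 kcal/mol: the sum lay that near in eight of ten or more of the steps counted. This step itself: 36.4 kcal/mol at B3LYP/def2-SVP against 30.6 kcal/mol at B3LYP-D3(BJ)/def2-SVP, 5.8 kcal/mol apart; with the median added 30.7 kcal/mol, 0.1 kcal/mol apart: within the allowance. This step is itself among the 193 steps counted.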